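`CC(=O)[C:2]#[N+:6][O-:5].C/[CH:8]=[CH:1]/C=O`

C2-C8 and O5-C1 are the two bonds to make in `CC(=O)[C:2]#[N+:6][O-:5].C/[CH:8]=[CH:1]/C=O>>CC(=O)[C:2]1=[N:6][O:5][C@@H:1](C=O)[C@@H:8]1C`. No bond breaks outright. C2-N6, drawn as a triple bond, drops to a double bond, and C8-C1, drawn as a double bond, drops to a single bond. N6-O5 is drawn single on both sides of the arrow, though the formal charges on N6 and O5 are gone in the product.

Now the partners, one at a time. `CC(=O)[C:2]#[N+:6][O-:5]` is a nitrile oxide: the acetyl group is bonded to C2, C2 is bonded to N6, and N6 is bonded to O5. N6 carries the formal plus and O5 the formal minus. `C/[CH:8]=[CH:1]/C=O` is an unsaturated aldehyde: C8 bears the methyl group, C1 bears the formyl group, and each of the two alkene carbons has one hydrogen.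

Note the way round, since the drawing fixes it. In `CC(=O)[C:2]1=[N:6][O:5][C@@H:1](C=O)[C@@H:8]1C`, O5 is bonded to C1, the carbon with the formyl group, and C2 is bonded to C8, the carbon with the methyl group. The product ring runs C2, N6, O5, C1, C8 and back to C2. That makes five atoms, three from the nitrile oxide and two from the alkene. The acetyl group stays on C2, and neither carbonyl group is among the bonds that change. C1 and C8 are stereocentres in the product as drawn.

At the saddle point the reacting atoms form a ring of five atoms. What barrier belongs to closing this ring?

No structure was relaxed in a solvent: each number there rests on single points at the gas-phase geometries and is set against the gas phase; energies are electronic, at B3LYP-D3(BJ)/def2-SVP, the barrier counted from the complex of the two partners; 0.5 kcal/mol or less counts as about the same. For this step the calculation gives a barrier of 13.0 kcal/mol in the gas phase. C1 and C8 both start as alkene carbons and both end as ring carbons with one hydrogen each. In the conductor-like model acetonitrile lowers the barrier by 1.7 kcal/mol and toluene lowers it by 0.9 kcal/mol. C2 starts with two neighbours, N6 and the acetyl carbon, and ends with C8 as a third. In SMD acetonitrile lowers the barrier by 1.5 kcal/mol and toluene lowers it by 0.5 kcal/mol: the second counts as about the same as in the gas phase. The conductor-like model and SMD lie within 0.5 kcal/mol of each other in the barrier, for each solvent. The charges are IAO charges. The labelled atoms are C2, N6 and O5 of the nitrile oxide and C8 and C1 of the alkene; at them C2-C8 and O5-C1 form, C2-N6 drops to a double bond and C8-C1 drops to a single bond. At the transition state the labelled atoms bear 0.19 e less charge, signs aside, than at the reactant end of the path. Take 100 steps computed alike whose labelled atoms bear over 0.10 e less charge, signs aside, at the transition state: acetonitrile in the conductor-like model lowers the barrier in 31 of them, leaves it about the same in 36 and raises it in 33; this step is among the 31 with the lower barrier; in SMD acetonitrile lowers this step's barrier.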